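`Cc1ccc([CH2:3]/[CH:6]=[CH:5]\[CH:4]=[CH2:7])cc1`

Two bonds to hydrogen are at stake here: H3-C7 forms and H3-C3 breaks. Along the chain, C3-C6 rises to a double bond and C5-C4 rises to a double bond, while C6-C5 drops to a single bond and C4-C7 drops to a single bond. The ring with its methyl group stays on C3 on both sides of the arrow, and C7 starts as a methylene end and ends as a methyl group. The step as drawn is `Cc1ccc([CH2:3]/[CH:6]=[CH:5]\[CH:4]=[CH2:7])cc1>>Cc1ccc(/[CH:3]=[CH:6]/[CH:5]=[CH:4]\[CH3:7])cc1`.

The step drawn here, read from left to right, is a [1,5]-sigmatropic hydrogen shift.

The saddle point and the minima on both sides were optimised at B3LYP-D3(BJ)/def2-SVP in the gas phase, and every other level discussed here is a single point on those geometries. How high is the barrier for carrying H3 from C3 to C7? How much energy separates the two sides? How far do these numbers differ from level to level?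

Energies are given in electronic energy at B3LYP-D3(BJ)/def2-SVP in the gas phase, unless something else is named, and a barrier is counted from the reactant at its lowest located minimum. For the level of the optimisation, the calculation arrives at a barrier of 31.0 kcal/mol in electronic energy above the reactant at its lowest located minimum at B3LYP-D3(BJ)/def2-SVP in the gas phase. Between the two sides of the arrow stands a reaction energy of -7.6 kcal/mol in electronic energy between the separate, relaxed molecules of the two sides at B3LYP-D3(BJ)/def2-SVP in the gas phase.

Consider now the levels that exchange the basis set alone. One single point yields a barrier of 32.0 kcal/mol in electronic energy above the reactant at its lowest located minimum at B3LYP-D3(BJ)/6-31G(d)//B3LYP-D3(BJ)/def2-SVP in the gas phase. For the two sides, the same single points give a reaction energy of -7.8 kcal/mol in electronic energy between the separate, relaxed molecules of the two sides at B3LYP-D3(BJ)/6-31G(d)//B3LYP-D3(BJ)/def2-SVP in the gas phase.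

A further basis set comes next, and with it the computed value is a barrier of 32.6 kcal/mol in electronic energy above the reactant at its lowest located minimum at B3LYP-D3(BJ)/def2-TZVP//B3LYP-D3(BJ)/def2-SVP in the gas phase. Counted as a shift, set against B3LYP-D3(BJ)/def2-SVP, B3LYP-D3(BJ)/def2-TZVP//B3LYP-D3(BJ)/def2-SVP raises the barrier, counted from the reactant at its lowest located minimum, by 1.5 kcal/mol, both in electronic energy in the gas phase. The two sides are separated there by a reaction energy of -7.0 kcal/mol in electronic energy between the separate, relaxed molecules of the two sides at B3LYP-D3(BJ)/def2-TZVP//B3LYP-D3(BJ)/def2-SVP in the gas phase.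

A second functional follows, in two basis sets. With the basis set of the optimisation, the single points yield a barrier of 29.2 kcal/mol in electronic energy above the reactant at its lowest located minimum at PBE0-D3(BJ)/def2-SVP//B3LYP-D3(BJ)/def2-SVP in the gas phase. As a shift, set against B3LYP-D3(BJ)/def2-SVP, PBE0-D3(BJ)/def2-SVP//B3LYP-D3(BJ)/def2-SVP lowers the barrier, counted from the reactant at its lowest located minimum, by 1.9 kcal/mol, both in electronic energy in the gas phase. Between the two sides, this calculation has a reaction energy of -7.6 kcal/mol in electronic energy between the separate, relaxed molecules of the two sides at PBE0-D3(BJ)/def2-SVP//B3LYP-D3(BJ)/def2-SVP in the gas phase.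

The other basis set brings a barrier of 30.1 kcal/mol in electronic energy above the reactant at its lowest located minimum at PBE0-D3(BJ)/def2-TZVP//B3LYP-D3(BJ)/def2-SVP in the gas phase. Here set against B3LYP-D3(BJ)/def2-SVP, PBE0-D3(BJ)/def2-TZVP//B3LYP-D3(BJ)/def2-SVP moves the barrier, counted from the reactant at its lowest located minimum, by 0.9 kcal/mol, which counts as about the same, both in electronic energy in the gas phase. The two sides stand at a reaction energy of -7.1 kcal/mol in electronic energy between the separate, relaxed molecules of the two sides at PBE0-D3(BJ)/def2-TZVP//B3LYP-D3(BJ)/def2-SVP in the gas phase.

One level remains, with a third functional. Its single points give a barrier of 33.4 kcal/mol in electronic energy above the reactant at its lowest located minimum at ωB97X-D/def2-SVP//B3LYP-D3(BJ)/def2-SVP in the gas phase. In this last case, set against B3LYP-D3(BJ)/def2-SVP, ωB97X-D/def2-SVP//B3LYP-D3(BJ)/def2-SVP raises the barrier, counted from the reactant at its lowest located minimum, by 2.4 kcal/mol, both in electronic energy in the gas phase. The two sides of the arrow close the series with a reaction energy of -5.9 kcal/mol in electronic energy between the separate, relaxed molecules of the two sides at ωB97X-D/def2-SVP//B3LYP-D3(BJ)/def2-SVP in the gas phase.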